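The vinyl member: `C=C/[CH:4]=[N+:6](\C)[CH2-:2].C1CC1[C:5]#[CH:1]>>C=C[C@@H:4]1[N:6](C)[CH2:2][CH:1]=[C:5]1C1CC1`. The methyl member: `C/[N+:6]([CH2-:2])=[CH:4]\C.C1CC1[C:5]#[CH:1]>>C[N:6]1[CH2:2][CH:1]=[C:5](C2CC2)[C@@H:4]1C`. Taken from left to right as drawn, each of the two reactions is a 1,3-dipolar cycloaddition of an azomethine ylide to an alkyne. One group separates the two: C4 carries a vinyl group in the vinyl member and a methyl group in the methyl member. Each left-hand side holds two molecules. One is the azomethine ylide, a chain of C2, N6 and C4 in which N6 bears a methyl group and a formal positive charge, C2 is a methylene end with a formal negative charge, and the C4-N6 bond is double. The other, common to both members, is an alkyne whose triple bond joins C1, which bears hydrogen, to C5, which bears the cyclopropyl group. Each right-hand side holds one neutral molecule with a five-membered ring of N6, C2, C1, C5 and C4. The new bonds are C4-C5 and C2-C1. The C4-N6 bond drops to a single bond, C5-C1 is now a double bond, and the formal charges are gone. The changed group sits directly on C4, an atom whose bonds change: on the left-hand side on the carbon double-bonded to N6, on the right-hand side on the ring carbon bonded to N6 and C5. At neither level is a structure relaxed again: reactants and products stand as optimised at B3LYP-D3(BJ)/def2-SVP; the four reaction energies are electronic energies, computed for the gas phase; a reaction energy is, for both members, the difference between the separate, relaxed molecules of the two sides, left-hand side subtracted from right-hand side; which member has the lower, that is the more negative, reaction energy is said only for differences above 1.0 kcal/mol. At B3LYP-D3(BJ)/def2-SVP the reaction energy of the vinyl member is -77.4 kcal/mol and that of the methyl member -88.6 kcal/mol, so that the methyl member lies 11.2 kcal/mol lower. At ωB97M-V/def2-TZVP, -83.2 kcal/mol is computed as the reaction energy of the vinyl member, -91.4 kcal/mol as that of the methyl member; the difference comes to 8.2 kcal/mol, and the lower value belongs to the methyl member. The difference, the methyl member's reaction energy less the vinyl member's, is itself a reaction energy: that of a formal exchange, the methyl member's reaction run forwards and the vinyl member's run backwards. From B3LYP-D3(BJ)/def2-SVP to ωB97M-V/def2-TZVP, -5.8 kcal/mol is the shift of the vinyl member's reaction energy and -2.8 kcal/mol that of the methyl member's; the difference reads -11.2 kcal/mol at B3LYP-D3(BJ)/def2-SVP and -8.2 kcal/mol at ωB97M-V/def2-TZVP and so changes by 3.0 kcal/mol. The count for this class covers 876 pairs built from 582 reactions: the median sizes are 3.6 kcal/mol for the shift of a reaction energy and 0.9 kcal/mol for the change of a difference; in eight pairs out of ten the change stays at 2.0 kcal/mol or less; a lower member can be named at B3LYP-D3(BJ)/def2-SVP in 763 pairs: at ωB97M-V/def2-TZVP the same member is lower in 737, the other in 1, and the call is too close in 25; this pair is one of the pairs counted for the class. In the case of one more pair from this class, carry the difference at B3LYP-D3(BJ)/def2-SVP over unchanged; eight times out of ten the difference at ωB97M-V/def2-TZVP lies within 2.0 kcal/mol of that; the lower member stays the lower in 737 of 763 pairs that can be ranked; one reaction energy alone shifts by 3.6 kcal/mol in the median, at least double the 0.9 kcal/mol of a difference; what is measured is the change of level, not the error of either level. Held against that rule, this pair's difference changes by 3.0 kcal/mol, outside the rule's 2.0 kcal/mol; the ranking is the same both times: the methyl member lies lower at B3LYP-D3(BJ)/def2-SVP and at ωB97M-V/def2-TZVP.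

How often such an estimate holds was counted on some computed cases of the class; for further cases it may hold less often.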